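Study note on one step, groups first, as drawn: `[CH2:6]=[N+:7]=[N-:5].COC(=O)[C:3]#[C:9]C(F)(F)F>>COC(=O)[C:3]1=[C:9](C(F)(F)F)[CH2:6][N:7]=[N:5]1`.

The step drawn here, read from left to right, is a 1,3-dipolar cycloaddition of a diazo compound to an alkyne.

Partner by partner, then. `[CH2:6]=[N+:7]=[N-:5]` is diazomethane, a chain of three atoms in the order C6, N7, N5, drawn with a double bond C6-N7 and a double bond N7-N5. N7 carries the formal plus charge and N5 the formal minus charge. C6 is a methylene end with two hydrogens on it, and N5 is the terminal nitrogen with no further substituent. `COC(=O)[C:3]#[C:9]C(F)(F)F` is the alkyne: C3 and C9 are joined by a triple bond, and each carries one group and no hydrogen. C3 bears a methyl ester group, attached through its carbonyl carbon. C9 bears a trifluoromethyl group.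

Now the changes. Two bonds form, C6-C9 and N5-C3: the methylene end pairs with the carbon bearing the trifluoromethyl group, and the terminal nitrogen pairs with the carbon bearing the ester group. C6-N7 drops to a single bond, and C3-C9 drops to a double bond. N7-N5 is drawn as a double bond on both sides of the arrow. At the saddle point the reacting atoms C3, C9, C6, N7 and N5 form a ring of five atoms.

What is new in `COC(=O)[C:3]1=[C:9](C(F)(F)F)[CH2:6][N:7]=[N:5]1` is a neutral five-membered ring with two adjacent nitrogens, and the formal charges of N7 and N5 are gone. Both groups stay on their carbons, and C6 is now a ring methylene.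

Barriers from the separated molecules, in electronic energy, in the gas phase, on geometries optimised at B3LYP-D3(BJ)/def2-SVP. This step's barrier is 2.0 kcal/mol at B3LYP-D3(BJ)/def2-SVP and 4.1 kcal/mol at B3LYP-D3(BJ)/def2-TZVP: it moves by +2.1 kcal/mol. The 226 steps of its class computed alike show +2.8 kcal/mol in the median for that change, eight of ten between +1.8 kcal/mol and +4.6 kcal/mol: this step lies inside that span. What to allow for on a next step of this class computed alike: 1.8 kcal/mol around the barrier at B3LYP-D3(BJ)/def2-SVP with the class's median added, as in eight of ten or more of these steps. This step's own sum, 4.8 kcal/mol, misses its barrier at B3LYP-D3(BJ)/def2-TZVP by 0.7 kcal/mol: within the allowance.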